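Two bonds have to be made in `COC(=O)[C:6](C#N)=[N+:7]=[N-:5].C[C:9](C)=[N:4]C(F)(F)F>>COC(=O)[C@:6]1(C#N)[N:7]=[N:5][N:4](C(F)(F)F)[C:9]1(C)C`: C6-C9 and N5-N4. No bond has to be broken outright, but C6-N7 drops to a single bond and C9-N4 drops to a single bond. The drawn product is a five-membered ring of C6, N7, N5, N4 and C9, with the ester and cyano groups on C6, two methyl groups on C9 and the trifluoromethyl group on N4. The step drawn here, read from left to right, is a 1,3-dipolar cycloaddition of a diazo compound to an imine.

What has to be known before anyone trusts a barrier for this step? The level at which the structures were found, to begin with. The saddle point and the minima on both sides were optimised at B3LYP-D3(BJ)/def2-SVP, and at the saddle point the reacting atoms form a ring of five atoms. Every other level here is a single point on those geometries. That leaves three open questions. How much does the barrier change from level to level on these structures? How high is it at each level? And which sign does the reaction energy carry at each?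

Unless something else is named, barriers are counted from the separated molecules and given in electronic energy, in the gas phase, at B3LYP-D3(BJ)/def2-SVP. The shifts have to come before the barriers, one level at a time. The next comparison changes the basis set alone: set against B3LYP-D3(BJ)/def2-SVP, B3LYP-D3(BJ)/def2-TZVP//B3LYP-D3(BJ)/def2-SVP raises the barrier, counted from the separated molecules, by 6.0 kcal/mol; both barriers are in electronic energy in the gas phase. A different functional with a different basis set is the next thing to check: set against B3LYP-D3(BJ)/def2-SVP, M06-2X/6-31G(d)//B3LYP-D3(BJ)/def2-SVP moves the barrier, counted from the separated molecules, by 0.5 kcal/mol: the two values count as about the same; both barriers are in electronic energy in the gas phase. For the remaining level, set against B3LYP-D3(BJ)/def2-SVP, ωB97M-V/def2-TZVP//B3LYP-D3(BJ)/def2-SVP raises the barrier, counted from the separated molecules, by 3.9 kcal/mol; both barriers are in electronic energy in the gas phase.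

A shift alone leaves open where the barrier stands, so the same levels have to be taken again in the same order. The starting value is a 22.2 kcal/mol barrier at B3LYP-D3(BJ)/def2-SVP in the gas phase, in electronic energy, above the separated molecules. With the basis set changed, the step has a 28.2 kcal/mol barrier at B3LYP-D3(BJ)/def2-TZVP//B3LYP-D3(BJ)/def2-SVP in the gas phase, in electronic energy, above the separated molecules. Next in the order comes a 21.7 kcal/mol barrier at M06-2X/6-31G(d)//B3LYP-D3(BJ)/def2-SVP in the gas phase, in electronic energy, above the separated molecules. The remaining level gives a 26.1 kcal/mol barrier at ωB97M-V/def2-TZVP//B3LYP-D3(BJ)/def2-SVP in the gas phase, in electronic energy, above the separated molecules.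

Now the other end of the path: what does closing the ring release or cost? The starting value here is a reaction energy of -7.4 kcal/mol at B3LYP-D3(BJ)/def2-SVP in the gas phase, in electronic energy, between the separate, relaxed molecules of the two sides. With the basis set changed, the step has a reaction energy of 1.5 kcal/mol at B3LYP-D3(BJ)/def2-TZVP//B3LYP-D3(BJ)/def2-SVP in the gas phase, in electronic energy, between the separate, relaxed molecules of the two sides. Next in the order comes a reaction energy of -14.0 kcal/mol at M06-2X/6-31G(d)//B3LYP-D3(BJ)/def2-SVP in the gas phase, in electronic energy, between the separate, relaxed molecules of the two sides. The remaining level gives a reaction energy of -9.7 kcal/mol at ωB97M-V/def2-TZVP//B3LYP-D3(BJ)/def2-SVP in the gas phase, in electronic energy, between the separate, relaxed molecules of the two sides.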